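What could the forecaster see, and what was hidden? Visible were the two drawn structures, the reactant `C[C:4](C)=[C:3]=[N:6][CH2:7][CH3:8]` and the product `C[C:4](C)([C:3]#[N:6])[CH2:8][CH3:7]`, the four bonds that form or break, and the method to be used. Hidden was every number of the calculation.

What do the structures themselves say? In the reactant an ethyl group sits on N6, through C7, and C8 carries H8. In the product that two-carbon unit is attached to C4 through C8, and the former H8 sits on C7. So C7-N6 breaks and C8-H8 breaks, while C8-C4 forms and C7-H8 forms. In the drawn structures C3-N6 rises to a triple bond and C4-C3 drops to a single bond. The reacting atoms C4, C3, N6, C7, C8 and H8 form a ring of six at the transition state.

How did the forecaster reason from this to a barrier? The forecaster thought that H8 would shift between two neighbouring carbons with scant orbital help. It reasoned that C8 would have to reach over to C4 at the other side of the cumulated unit, and that C7-N6 would have to stretch a good deal for this. The forecaster argued that the gain from making the cyano group should be collected only late, while the reorganisation of bonds should be paid up front. A very high barrier was therefore expected. On the position of the transition state, the forecaster reasoned that a product more stable than the reactant should keep it from being late, and that much bond breaking ahead of carbon-carbon bond making should pull it toward the middle. Both partial bonds, C7-N6 and C8-C4, were expected to be long.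

What has to be known next is the geometry at the saddle point. The reactant has C7-N6 measuring 1.47 Å in the reactant as the data set optimised it, and the product has C8-C4 measuring 1.56 Å in the product as the data set optimised it. The calculation gives, for the saddle point, lengths of 1.31 Å for C8-H8 and 2.28 Å for C7-N6 and 1.38 Å for C7-H8 and 2.44 Å for C8-C4 at the transition state.

How far has each bond changed there? A convention is needed: by bond order is meant the Wiberg bond order in the IAO basis, by charge the IAO charge, at B3LYP-D3(BJ)/def2-SVP on the data set's geometries. On the two heavy-atom bonds: C7-N6 has made 74% of its change in bond order at the transition state, and C8-C4 has made 28% of its change in bond order. On the two bonds to hydrogen: C8-H8 has made 49% of its change in bond order, and C7-H8 has made 43% of its change in bond order. Over all four, the four forming and breaking bonds have made 48% of their change in bond order on average. The cumulated unit shows C3-N6 with a bond order of 2.49 and C4-C3 with a bond order of 1.38.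

How high is the saddle point? For what comes now, energies are given in electronic energy at B97-D3/def2-mSVP in the gas phase, unless something else is named, and a barrier is counted from the reactant as the data set optimised it. The data set of Grambow, Pattanaik and Green reports no path followed down from this saddle point; it checked that the motion of the imaginary mode fits the bonds that change; the energies at B97-D3/def2-mSVP are the set's, and the bond orders, the charges and any energy named at B3LYP-D3(BJ)/def2-SVP are ours, on the set's geometries. The data set lists this step in the opposite direction: the side told here as the reactant is the one that it lists as the product, and the barrier told here is counted from the data set's own energies of the saddle point and of that side. The calculation gives a barrier of 66.6 kcal/mol in electronic energy at B97-D3/def2-mSVP in the gas phase (above the reactant as the data set optimised it). For the two sides it gives a reaction energy in electronic energy at B97-D3/def2-mSVP in the gas phase (between the two sides as the data set optimised them) that comes to -23.5 kcal/mol. The way back faces a 90.1 kcal/mol reverse barrier in electronic energy at B97-D3/def2-mSVP in the gas phase (above the product as the data set optimised it).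

Now the verdicts, item by item. On the barrier: the blind forecast of 62.0 kcal/mol for the barrier in electronic energy at B97-D3/def2-mSVP in the gas phase (above the reactant as the data set optimised it) lies 4.6 kcal/mol under the calculated value. On the position of the transition state: the blind forecast that the transition state would be central holds: the saddle point is central. On the breaking bond to nitrogen: the blind forecast of 2.10 Å for C7-N6 at the transition state is 0.18 Å shorter than the calculated value. On the new carbon-carbon bond: the forecast of 2.20 Å for C8-C4 is 0.24 Å shorter than the calculated value.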